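`c1ccc(-[c:3]2[cH:1][cH:4]o[cH:2]2)cc1.FC(F)C[CH:6]=[O:7]`

Notes to self, reading the drawing: the phenyl group sits on C3, and C3 is bonded to C1 and C2 in the five-membered ring. C2 and C4 flank the ring oxygen, and C1 links C3 to C4. In the other molecule C6 is the aldehyde carbon, double-bonded to O7 and joined through a methylene group to the difluoromethyl group. The reaction as drawn: `c1ccc(-[c:3]2[cH:1][cH:4]o[cH:2]2)cc1.FC(F)C[CH:6]=[O:7]>>FC(F)C[C@H:6]1[C@@H:4]2O[C@@H:2]([C:3](c3ccccc3)=[CH:1]2)[O:7]1`.

Two bonds form, C4-C6 and C2-O7, and the ring oxygen ends up as a one-atom bridge. C6-O7 drops to a single bond, C1-C3 rises to a double bond, and C4-C1 and C3-C2 drop to single bonds.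

The step drawn here, read from left to right, is a hetero-Diels-Alder reaction of a diene with a heterodienophile.

The forecaster reasoned that a carbonyl group should be a reluctant dienophile. It reasoned that a furan ring should be a reluctant diene because aromatic stabilisation would have to be surrendered. The forecaster expected both reluctances to show in the barrier of the uncatalysed gas-phase step. Two pi bonds would be traded for two sigma bonds. The forecaster thought one new carbon-oxygen bond would be weak, and it reasoned that the bicyclic framework and the lost aromatic stabilisation would take back part of the gain. It concluded that the reaction should still release energy.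

For the energies from here on, here the level is ωB97M-V/def2-TZVP//B3LYP-D3(BJ)/def2-SVP in the gas phase, energies are told in electronic energy and a barrier is measured from the separated molecules, save where something else is named. The endo saddle point, with six reacting atoms in its ring, stands at a barrier that comes to 22.6 kcal/mol above the separated molecules, in electronic energy at ωB97M-V/def2-TZVP//B3LYP-D3(BJ)/def2-SVP in the gas phase. On the barrier, the blind forecast of 27.0 kcal/mol for the barrier in electronic energy above the separated molecules at ωB97M-V/def2-TZVP//B3LYP-D3(BJ)/def2-SVP in the gas phase proved 4.4 kcal/mol too high.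

Now the kinds of energy. Zero-point energy comes in next and leaves a barrier that comes to 24.6 kcal/mol above the separated molecules, in electronic energy with zero-point energy at ωB97M-V/def2-TZVP//B3LYP-D3(BJ)/def2-SVP in the gas phase. The enthalpy of activation is the enthalpy difference between the saddle point and the separated molecules, so the electronic energy plus the zero-point and thermal terms. Enthalpy stands at a barrier that comes to 23.7 kcal/mol above the separated molecules, in enthalpy at ωB97M-V/def2-TZVP//B3LYP-D3(BJ)/def2-SVP in the gas phase. The harmonic free energy gives a barrier that comes to 37.9 kcal/mol above the separated molecules, in free energy (harmonic, 1 atm) at ωB97M-V/def2-TZVP//B3LYP-D3(BJ)/def2-SVP in the gas phase. The low-mode treatment gives a barrier that comes to 39.0 kcal/mol above the separated molecules, in free energy (low modes after Grimme, 1 atm) at ωB97M-V/def2-TZVP//B3LYP-D3(BJ)/def2-SVP in the gas phase. Changing the standard state gives a barrier that comes to 37.1 kcal/mol above the separated molecules, in free energy (low modes after Grimme, 1 M) at ωB97M-V/def2-TZVP//B3LYP-D3(BJ)/def2-SVP in the gas phase. The harmonic counterpart is a barrier that comes to 36.0 kcal/mol above the separated molecules, in free energy (harmonic, 1 M) at ωB97M-V/def2-TZVP//B3LYP-D3(BJ)/def2-SVP in the gas phase.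

Then the levels, all on the same structures: on the geometries optimised at B3LYP-D3(BJ)/def2-SVP, the saddle point's and those of the minima on both sides, the barrier in electronic energy above the separated molecules in the gas phase comes to 19.9 kcal/mol at B3LYP-D3(BJ)/def2-SVP, 26.7 kcal/mol at B3LYP/6-31G(d), 18.6 kcal/mol at B3LYP-D3(BJ)/6-31G(d), 24.2 kcal/mol at M06-2X/def2-TZVP and 22.6 kcal/mol at ωB97M-V/def2-TZVP. Set against the geometry's own level, in electronic energy in the gas phase, the change from B3LYP-D3(BJ)/def2-SVP to B3LYP/6-31G(d)//B3LYP-D3(BJ)/def2-SVP raises the barrier, counted from the separated molecules, by 6.8 kcal/mol. Next, in electronic energy in the gas phase, the change from B3LYP-D3(BJ)/def2-SVP to B3LYP-D3(BJ)/6-31G(d)//B3LYP-D3(BJ)/def2-SVP lowers the barrier, counted from the separated molecules, by 1.3 kcal/mol. Finally, in electronic energy in the gas phase, the change from B3LYP-D3(BJ)/def2-SVP to M06-2X/def2-TZVP//B3LYP-D3(BJ)/def2-SVP raises the barrier, counted from the separated molecules, by 4.3 kcal/mol.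

Solvent comes last. For acetonitrile, at B3LYP-D3(BJ)/def2-SVP, in electronic energy, a conductor-like polarizable continuum model of acetonitrile in place of the gas phase raises the barrier, counted from the separated molecules, by 2.0 kcal/mol, and at B3LYP-D3(BJ)/def2-SVP, in electronic energy, the SMD (solvation model based on density) continuum model of acetonitrile in place of the gas phase raises the barrier, counted from the separated molecules, by 1.8 kcal/mol. For toluene, at B3LYP-D3(BJ)/def2-SVP, in electronic energy, a conductor-like polarizable continuum model of toluene in place of the gas phase raises the barrier, counted from the separated molecules, by 1.1 kcal/mol, and at B3LYP-D3(BJ)/def2-SVP, in electronic energy, the SMD (solvation model based on density) continuum model of toluene in place of the gas phase raises the barrier, counted from the separated molecules, by 1.1 kcal/mol.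

Now where the step leads. The step ends at a -2.6 kcal/mol reaction energy between the separate, relaxed molecules of the two sides, in electronic energy at ωB97M-V/def2-TZVP//B3LYP-D3(BJ)/def2-SVP in the gas phase. The path has a 4.4 kcal/mol reaction energy between the minima at the two ends of the path, in electronic energy at ωB97M-V/def2-TZVP//B3LYP-D3(BJ)/def2-SVP in the gas phase. The same path also shows a 10.1 kcal/mol reaction energy between the minima at the two ends of the path, in electronic energy at B3LYP-D3(BJ)/def2-SVP in the gas phase. The blind forecast of -6.0 kcal/mol for the reaction energy in electronic energy between the separate, relaxed molecules of the two sides at ωB97M-V/def2-TZVP//B3LYP-D3(BJ)/def2-SVP in the gas phase proved 3.4 kcal/mol too low.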